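The bonds we must make stand in the drawing, `C/[N+:5]([CH2-:2])=[CH:3]/C.c1cncc([C:9]#[CH:7])c1>>C[N:5]1[CH2:2][C:9](c2cccnc2)=[CH:7][C@@H:3]1C`: C3-C7 forms and C2-C9 forms, both new carbon-carbon bonds. Let us read the atoms off the board. In `[CH2-:2]/[N+:5](C)=[CH:3]\C`, C2 is the methylene end with the formal negative charge, N5 is the nitrogen with the formal positive charge and its own methyl group, and C3 is the carbon double-bonded to N5, carrying a hydrogen and a methyl group. In `[CH:7]#[C:9]c1cccnc1`, C7 is the alkyne carbon with the hydrogen and C9 is the alkyne carbon that carries the group. As drawn, C3-N5 drops to a single bond, and the triple bond between the two alkyne carbons ends as the double bond of the ring. Both formal charges are gone in `C[C@H:3]1[CH:7]=[C:9](c2cccnc2)[CH2:2][N:5]1C`, a five-membered ring running N5, C2, C9, C7, C3. The reacting atoms form a ring of five atoms at the transition state, and all four members share it.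

Now, what differs? Only the group on C9. The molecule with C2 and C3 stays the same throughout, and C7 keeps its hydrogen. The four alkynes are `[CH:7]#[C:9]c1cccnc1` for the 3-pyridyl member, `[CH:7]#[C:9]Br` for the bromo member, `[CH:7]#[C:9]SC` for the methylthio member and `[CH:7]#[C:9]Cl` for the chloro member. Each group stands directly on a reacting atom, C9, the carbon that bonds to C2. We can sort the members by the atom attached to C9: a halogen in the bromo and chloro members, sulfur in the methylthio member, a ring carbon in the 3-pyridyl member. Two questions are open on the board. How high does each barrier come out, and which other quantity changes from member to member along with it?

Before we write an energy down, we fix the convention: unless the sentence names something else, read every energy as electronic energy at ωB97M-V/def2-TZVP on geometries from B3LYP-D3(BJ)/def2-SVP in the gas phase and every barrier as measured from the separated molecules. We take the barriers in pairs. In the calculation, the barrier in electronic energy above the separated molecules at ωB97M-V/def2-TZVP//B3LYP-D3(BJ)/def2-SVP in the gas phase for the methylthio member, -2.1 kcal/mol, is lower than that for the chloro member, 0.6 kcal/mol. For the other two members, the computed result is that the barrier in electronic energy above the separated molecules at ωB97M-V/def2-TZVP//B3LYP-D3(BJ)/def2-SVP in the gas phase for the bromo member, -0.1 kcal/mol, is lower than that for the 3-pyridyl member, 1.2 kcal/mol. The computed values cover a range of 3.3 kcal/mol between the lowest and the highest value of the barrier in electronic energy above the separated molecules at ωB97M-V/def2-TZVP//B3LYP-D3(BJ)/def2-SVP in the gas phase in the series.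

We begin with the reaction as a whole, from the separated molecules to the ring. Computed from end to end, in rising order of the reaction energy in electronic energy between the separate, relaxed molecules of the two sides at ωB97M-V/def2-TZVP//B3LYP-D3(BJ)/def2-SVP in the gas phase: the chloro member, -93.3 kcal/mol, and the bromo member, -92.8 kcal/mol, about the same; the methylthio member, -87.7 kcal/mol; the 3-pyridyl member, -85.9 kcal/mol. Does the reaction energy go along with the barrier here?
Among the four members, in two of the four pairs that differ in both, the lower barrier in electronic energy above the separated molecules at ωB97M-V/def2-TZVP//B3LYP-D3(BJ)/def2-SVP in the gas phase goes with the lower reaction energy between the separate, relaxed molecules of the two sides, in the other two with the higher: the two do not go one way together.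

Now the distance C3-C7 at the transition state. In rising order of the length of C3-C7 at the transition state: the 3-pyridyl member, 2.38 Å; the methylthio member, 2.45 Å; the chloro member, 2.68 Å, and the bromo member, 2.70 Å, about the same. Does this distance go along with the barrier?
Among the four members, in two of the four pairs that differ in both, the lower barrier in electronic energy above the separated molecules at ωB97M-V/def2-TZVP//B3LYP-D3(BJ)/def2-SVP in the gas phase goes with the shorter C3-C7 distance at the transition state, in the other two with the longer: the two do not go one way together.

Now the distance C2-C9, the one that reaches the carbon with the group. In rising order of the length of C2-C9 at the transition state: the chloro member, 2.51 Å; the bromo member, 2.55 Å; the methylthio member, 2.61 Å; the 3-pyridyl member, 2.66 Å. Does this distance go along with the barrier?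
Among the four members, in two of the four pairs that differ in both, the lower barrier in electronic energy above the separated molecules at ωB97M-V/def2-TZVP//B3LYP-D3(BJ)/def2-SVP in the gas phase goes with the shorter C2-C9 distance at the transition state, in the other two with the longer: the two do not go one way together.

We turn to the bonds themselves, and we fix one more convention: by bond order is meant the Wiberg bond order in the IAO basis, at B3LYP-D3(BJ)/def2-SVP. In the calculation, the transition state is early in all four members. How far have the new bonds come? The two forming bonds have made 18% of their change in bond order on average at the transition state of the 3-pyridyl member, and the two forming bonds have made 14% of their change in bond order on average at the transition state of the bromo member. For the remaining pair, the two forming bonds have made 16% of their change in bond order on average at the transition state of the chloro member, and the two forming bonds have made 16% of their change in bond order on average at the transition state of the methylthio member. How evenly do the two bonds change? In rising order of the synchronicity at the transition state: the 3-pyridyl member, 0.78; the methylthio member, 0.88, and the chloro member, 0.89, and the bromo member, 0.90, about the same. And the two members with a halogen on C9? C2-C9 and C3-C7 are about equally far along at the transition state of the chloro member, and at the transition state of the bromo member, C2-C9 and C3-C7 are about equally far along.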